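What is the barrier of the step `C#C[CH-:6][NH+:4]=[CH2:9].C[CH3:3]>>C#C[CH2:6][NH:4][CH2:9][CH2:3]C` in two kinds of calculation, where does it stand among the steps of its class, and what allowance does a next step of the class need? An ethynyl group sits on C6, which also bears one hydrogen and a formal negative charge; next to C6 stands N4, with one hydrogen and a formal positive charge, and N4 is double-bonded to C9, a methylene end. The bonds that change in this step: a carbon-carbon bond forms, a carbon-hydrogen bond forms, a carbon-hydrogen bond breaks and a carbon-nitrogen double bond becomes a single bond; the members of its class, steps that start from two molecules, drawn from a public data set and recomputed here, share this pattern. In the steps of one class the same bonds change and the same ones share an atom; the members have at most 9 non-hydrogen atoms. The other molecule is ethane, and its reacting carbon C3 bears H3 and two further hydrogens and is joined to a methyl group. H3 passes from C3 to C6: C3-H3 breaks and C6-H3 forms. C3 binds to the other end of the chain, at C9: C9-C3 forms, and C9-N4 drops to a single bond. The product is an uncharged secondary amine. C6 now bears two hydrogens and the ethynyl group, N4 bears one hydrogen between two carbon chains, and C9 and C3 are the two new methylene carbons of a propyl group on N4.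

On geometries from B3LYP-D3(BJ)/def2-SVP throughout: electronic energies in the gas phase, with barriers from the separated molecules. 43.7 kcal/mol at M06-2X/def2-TZVP, 42.0 kcal/mol at ωB97M-V/def2-TZVP: this step's barrier moves by -1.7 kcal/mol between the two. The class's own record, 54 steps computed alike: a median move of -1.4 kcal/mol, eight of ten from -2.1 kcal/mol to -0.5 kcal/mol: this step lies inside that span. Take the barrier at M06-2X/def2-TZVP of a next step computed alike and add the median of its class; the barrier at ωB97M-V/def2-TZVP should lie within 0.9 kcal/mol of that: eight of ten or more of the counted steps lay inside. If nothing is added, this step's barrier at M06-2X/def2-TZVP is 1.7 kcal/mol off the one at ωB97M-V/def2-TZVP; adding the median gives 42.3 kcal/mol and leaves 0.3 kcal/mol: within the allowance. This step is itself among the 54 steps counted.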